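Bonds to make and break in `[CH2:2]=[O+:1][O-:5].COCCCCC[OH:3]>>COCCCCC[O:3][CH2:2][O:1][OH:5]`: C2-O3 forms, O5-H3 forms, O3-H3 breaks. C2-O1 drops to a single bond. The step drawn here, read from left to right, is an addition of the O-H bond of a single water or alcohol molecule across a carbonyl oxide, computed in the gas phase. Partner A is `[CH2:2]=[O+:1][O-:5]`, which bears O1, C2 and O5, and partner B is `COCCCCC[OH:3]`, which bears O3 and H3.

Reading the drawing atom by atom, before touching any energy. C2 is a methylene end, doubly bonded to O1, and O1 has the formal plus charge. O5 has the formal minus charge and hangs on O1. O3 is the hydroxyl oxygen at one end of a five-carbon chain, and a methoxy group sits at the other end of that chain, outside the drawn changes. Bookkeeping: O3 starts with H3 and a chain carbon, and ends with that chain carbon and C2. O5 starts with O1 alone and ends with O1 and the former H3. C2 keeps its two hydrogens. Both formal charges are gone in the product, which is neutral at every atom as drawn.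

Open questions. Does O3 reach C2 in the same stage in which H3 moves over to O5, or does an intermediate lie between? How long are the three bonds at the saddle point? Which partner gives electrons, and what does bending each partner into shape cost?

The path runs in one stage. The optimised saddle point has C2-O3 at 2.04 Å and O5-H3 at 1.48 Å and O3-H3 at 1.06 Å at the transition state. For scale, the path ends with a C2-O3 distance of 1.40 Å at the product end of the path and an O5-H3 distance of 0.97 Å, and it begins with an O3-H3 distance of 0.99 Å at the reactant end of the path.

Lengths alone leave the progress of each bond open, so on to bond orders. Here, by bond order is meant the Wiberg bond order in the IAO basis, by charge the IAO charge, at B3LYP-D3(BJ)/def2-SVP. What about the two bonds that share H3? Along the path O5-H3 and O3-H3 change together, and at the transition state, O5-H3 and O3-H3 are about equally far along. The same structure carries a bond order of 0.33 for C2-O3 at the transition state, a bond order of 0.27 for O5-H3 and a bond order of 0.61 for O3-H3. And the carbon-oxygen bond inside partner A? The saddle point has a bond order of 1.45 for C2-O1. Where does this put the structure along the path? The three forming and breaking bonds have made 24% of their change in bond order on average, and the saddle point is early.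

Which way does charge move? Partner B has given up 0.09 e of charge at the transition state, and partner A has taken up 0.09 e of charge at the transition state. Looking at O3 alone, the start of the path has -0.57 e on O3 at the reactant end of the path and the saddle point has -0.48 e on O3 at the transition state. On the orbital side, the gap from the HOMO of partner A to the LUMO of partner B at B3LYP-D3(BJ)/def2-SVP, 8.0 eV, is larger than the gap from the HOMO of partner B to the LUMO of partner A at B3LYP-D3(BJ)/def2-SVP, 4.3 eV.

Now the energies. Convention for these notes: energies are given in electronic energy at ωB97M-V/def2-TZVP//B3LYP-D3(BJ)/def2-SVP in the gas phase and a barrier is counted from the separated molecules, unless something else is named. What does the bending cost? The electronic distortion energy of partner A at B3LYP-D3(BJ)/def2-SVP in the gas phase, 12.0 kcal/mol, is larger than that of partner B, 7.7 kcal/mol. Against that cost stands an electronic interaction energy of -33.9 kcal/mol between the two distorted partners at the transition state at B3LYP-D3(BJ)/def2-SVP in the gas phase.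

How high is the step? The calculation has a barrier that comes to -12.6 kcal/mol above the separated molecules, in electronic energy at ωB97M-V/def2-TZVP//B3LYP-D3(BJ)/def2-SVP in the gas phase. Counted from the complex, the same saddle point has a barrier that comes to 3.7 kcal/mol above the complex of the two partners, in electronic energy at ωB97M-V/def2-TZVP//B3LYP-D3(BJ)/def2-SVP in the gas phase. The minus sign means that the saddle point lies below the separated molecules, which first bind to a complex 16.3 kcal/mol below them. And where does the step end? Computed for the whole step, the end point is a -56.4 kcal/mol reaction energy between the separate, relaxed molecules of the two sides, in electronic energy at ωB97M-V/def2-TZVP//B3LYP-D3(BJ)/def2-SVP in the gas phase.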